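Which way round does the oxazole-bearing alkyne add to the cyclic nitrone, and how high does the calculation put each route?

Good question. Begin with the drawings and leave energies aside for now. The first molecule is `C1C[N+:9]([O-:7])=[CH:3]C1`. It is a five-membered ring in which N9 carries the oxygen O7, and N9 is doubly bonded to C3. O7 holds a formal negative charge and N9 a formal positive one. C3 has one hydrogen and a ring methylene as its neighbour. The second molecule is `c1coc([C:1]#[CH:6])n1`. Its triple bond runs between C1 and C6. C1 carries the oxazole ring, attached at the carbon between that ring's oxygen and nitrogen, while C6 carries only a hydrogen.

The two ends of one partner can meet the two ends of the other in two ways. On the substituted carbon at carbon path, C3-C1 and O7-C6 form, and the product is `[CH:6]1=[C:1](c2ncco2)[C@H:3]2CCC[N:9]2[O:7]1`. On the substituted carbon at oxygen path, C3-C6 and O7-C1 form, and the product is `[CH:6]1=[C:1](c2ncco2)[O:7][N:9]2CCC[C@H:3]12`. Either way two bonds form, a new five-membered ring closes, C1-C6 drops to a double bond, and C3-N9 drops to a single bond.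

What would one expect from these structures alone? The forecaster reasoned that the oxazole ring on C1 would come into contact with the five-membered ring if C1 bonded to C3. The forecaster thought that bonding C3 to the bare carbon C6 would avoid that contact. The forecaster judged that the small oxygen O7 would tolerate the substituted carbon more easily. The forecaster reasoned that the oxazole ring should polarize the alkyne and place the larger coefficient of the empty orbital at C1, which is probably mistaken, as such a ring tends to place it at the far carbon, C6. The forecaster thought that the occupied orbital of the other partner would have its larger coefficient on O7, and, from its premise about the alkyne, that O7 should pair with C1. The forecaster expected that the substituted carbon at oxygen path would have the lower barrier, and it guessed a size for the gap.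

Unless something else is named, barriers are counted from the separated molecules and given in electronic energy, in the gas phase, at ωB97M-V/def2-TZVP//B3LYP-D3(BJ)/def2-SVP. The blind forecast that the substituted carbon at oxygen path would have the lower barrier does not hold: the barrier in electronic energy above the separated molecules at ωB97M-V/def2-TZVP//B3LYP-D3(BJ)/def2-SVP in the gas phase on the substituted carbon at oxygen path, 11.8 kcal/mol, is higher than that on the substituted carbon at carbon path, 6.5 kcal/mol. As to the size of the gap, the blind forecast of 2.0 kcal/mol for the gap by which the substituted carbon at oxygen path would lie below the other, both barriers taken in electronic energy above the separated molecules at ωB97M-V/def2-TZVP//B3LYP-D3(BJ)/def2-SVP in the gas phase, came out 7.3 kcal/mol too large.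

Next come the saddle points themselves, one at a time. On each path the reacting atoms form a ring of five atoms at the transition state. Bond orders are Wiberg bond orders in the IAO basis, at B3LYP-D3(BJ)/def2-SVP. The transition state is early in both paths.

Take the path that joins C3 to C1. Its saddle point has C3-C1 at 2.35 Å and O7-C6 at 1.96 Å at the transition state of the substituted carbon at carbon path. In terms of bond order, C3-C1 stands at 27% of its change in bond order, and O7-C6 stands at 33% of its change in bond order.

Now turn to the path that joins C3 to C6, where the saddle point has C3-C6 at 2.06 Å and O7-C1 at 2.30 Å at the transition state of the substituted carbon at oxygen path. Here C3-C6 stands at 40% of its change in bond order, and O7-C1 stands at 22% of its change in bond order. Within this one structure, at the transition state of the substituted carbon at oxygen path, C3-C6 is further along than O7-C1.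

Setting the two paths side by side, the substituted carbon at carbon path is favoured over the substituted carbon at oxygen path, of the paths computed, and the barrier in electronic energy above the separated molecules at ωB97M-V/def2-TZVP//B3LYP-D3(BJ)/def2-SVP in the gas phase of the substituted carbon at oxygen path lies 5.3 kcal/mol above that of the substituted carbon at carbon path.

On the product side, the reaction energy in electronic energy between the separate, relaxed molecules of the two sides at ωB97M-V/def2-TZVP//B3LYP-D3(BJ)/def2-SVP in the gas phase on the substituted carbon at oxygen path, -52.4 kcal/mol, is higher than that on the substituted carbon at carbon path, -57.3 kcal/mol. The last comparison takes the same two saddle points: the barrier in electronic energy above the separated molecules at B3LYP-D3(BJ)/def2-SVP in the gas phase on the substituted carbon at oxygen path, 6.2 kcal/mol, is higher than that on the substituted carbon at carbon path, 1.5 kcal/mol.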